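Student: When people quote "the barrier" for this cycloaddition, which number do they mean?

Tutor: Let us begin with the bonds. Between `COC(=O)[c:9]1o[cH:8][cH:5][cH:1]1` and `C[N:6]=[O:4]`, C8-N6 forms and C9-O4 forms. Inside the furan, C8-C5 drops to a single bond, C1-C9 drops to a single bond, and C5-C1 rises to a double bond. N6-O4 drops to a single bond. The reacting atoms form a ring of six at the transition state, which has the endo shape, and the product is `COC(=O)[C@:9]12O[C@H:8]([CH:5]=[CH:1]1)[N:6](C)[O:4]2`. All of this belongs to one saddle point. How high does it lie, and what does that height depend on apart from the molecules themselves? To give any figure we need a convention: the level is ωB97M-V/def2-TZVP//B3LYP-D3(BJ)/def2-SVP in the gas phase and the energies are given in electronic energy, unless something else is named; a barrier is counted from the separated molecules.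

Under that convention the calculation finds a 20.1 kcal/mol barrier in electronic energy above the separated molecules at ωB97M-V/def2-TZVP//B3LYP-D3(BJ)/def2-SVP in the gas phase. Now we go through the kinds of energy in turn. With the vibrational ground level included, going from electronic energy to electronic energy with zero-point energy at B3LYP-D3(BJ)/def2-SVP in the gas phase raises the barrier, counted from the separated molecules, by 2.2 kcal/mol. The corresponding figure for our saddle point is a 22.4 kcal/mol barrier in electronic energy with zero-point energy above the separated molecules at ωB97M-V/def2-TZVP//B3LYP-D3(BJ)/def2-SVP in the gas phase. The thermal terms then give a 21.1 kcal/mol barrier in enthalpy above the separated molecules at ωB97M-V/def2-TZVP//B3LYP-D3(BJ)/def2-SVP in the gas phase. What happens on going to free energy? Here going from electronic energy to free energy (harmonic, 1 atm) at B3LYP-D3(BJ)/def2-SVP in the gas phase raises the barrier, counted from the separated molecules, by 15.6 kcal/mol. The computed result is a 35.7 kcal/mol barrier in free energy (harmonic, 1 atm) above the separated molecules at ωB97M-V/def2-TZVP//B3LYP-D3(BJ)/def2-SVP in the gas phase. If the low modes are handled differently, we obtain a 36.0 kcal/mol barrier in free energy (low modes after Grimme, 1 atm) above the separated molecules at ωB97M-V/def2-TZVP//B3LYP-D3(BJ)/def2-SVP in the gas phase.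

One choice remains within the free energies. The standard state of a free energy for dissolved species is a fixed reference concentration of each species, in place of the fixed reference pressure used for a gas. With that reference, the harmonic value becomes a 33.8 kcal/mol barrier in free energy (harmonic, 1 M) above the separated molecules at ωB97M-V/def2-TZVP//B3LYP-D3(BJ)/def2-SVP in the gas phase. The other treatment of the low modes leads to a 34.1 kcal/mol barrier in free energy (low modes after Grimme, 1 M) above the separated molecules at ωB97M-V/def2-TZVP//B3LYP-D3(BJ)/def2-SVP in the gas phase.

Now keep the kind of energy fixed and vary the method on the same geometries. What does each one say? Side by side, with the saddle point and the minima on both sides kept as optimised at B3LYP-D3(BJ)/def2-SVP, the barrier in electronic energy above the separated molecules in the gas phase comes to 16.8 kcal/mol at B3LYP-D3(BJ)/def2-SVP, 22.2 kcal/mol at B3LYP/6-31G(d), 20.8 kcal/mol at B3LYP-D3(BJ)/def2-TZVP, 19.8 kcal/mol at M06-2X/6-311+G(d,p) and 20.1 kcal/mol at ωB97M-V/def2-TZVP. Measured against the method that produced the geometry, set against B3LYP-D3(BJ)/def2-SVP, B3LYP/6-31G(d)//B3LYP-D3(BJ)/def2-SVP raises the barrier, counted from the separated molecules, by 5.4 kcal/mol, both in electronic energy in the gas phase. Next, set against B3LYP-D3(BJ)/def2-SVP, B3LYP-D3(BJ)/def2-TZVP//B3LYP-D3(BJ)/def2-SVP raises the barrier, counted from the separated molecules, by 4.0 kcal/mol, both in electronic energy in the gas phase. Finally, set against B3LYP-D3(BJ)/def2-SVP, M06-2X/6-311+G(d,p)//B3LYP-D3(BJ)/def2-SVP raises the barrier, counted from the separated molecules, by 3.0 kcal/mol, both in electronic energy in the gas phase.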